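The bonds to make and break can be read off `c1ccc(C/[N:6]=[CH:2]/[CH:4]=[CH:5]\[O:3][SiH3:8])cc1>>c1ccc(C[N:6]([SiH3:8])/[CH:2]=[CH:4]\[CH:5]=[O:3])cc1`: N6-Si8 has to be made and O3-Si8 has to be broken. As drawn, from left to right, this step is a 1,5-shift of a silyl group from oxygen to nitrogen. The reactant is an open-chain imine: N6 carries a benzyl group and is double-bonded to C2, C2 is singly bonded to C4, and C4 is double-bonded to C5, which holds O3. O3 carries the silyl group, with its three hydrogens on Si8, and C2, C4 and C5 each bear one hydrogen. Across C4-C5, C2 and O3 are drawn cis. Along the chain between the two ends, N6-C2 drops to a single bond, C2-C4 rises to a double bond, C4-C5 drops to a single bond and C5-O3 rises to a double bond. In the product, C5 is the carbon of an aldehyde, and N6 bears Si8, the benzyl group and C2, with N6 and C5 drawn cis across C2-C4. Both barriers are electronic energies in the gas phase, counted from the reactant at its lowest located minimum, on geometries from B3LYP-D3(BJ)/def2-SVP. This step's barrier reads 2.9 kcal/mol at B3LYP/def2-SVP and 2.1 kcal/mol at B3LYP-D3(BJ)/def2-SVP, a move by -0.8 kcal/mol. That move has a median of -1.5 kcal/mol in its class (64 steps computed alike) and runs from -4.2 kcal/mol to -0.7 kcal/mol in eight of ten: this step lies inside that span. A median move of -1.5 kcal/mol is less than the scatter around it: the allowance counts for more than the median; take the barrier at B3LYP/def2-SVP of a next step computed alike and add the median of its class; the barrier at B3LYP-D3(BJ)/def2-SVP should lie within 2.7 kcal/mol of that: eight of ten or more of the counted steps lay inside. 0.8 kcal/mol is this step's miss with nothing added, 0.7 kcal/mol its miss with the median added (2.9 kcal/mol gives 1.4 kcal/mol, against 2.1 kcal/mol at B3LYP-D3(BJ)/def2-SVP); the second is within the allowance. The 64 steps counted include this step.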